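On seeing `C=C(C)[C:6](=O)[C:8](=[O:1])[NH:5]O`, the forecaster thought of a carbonyl carbon that would leave as a diatomic molecule while the group beside it shifts onto nitrogen. What do the drawn structures themselves say? In the reactant C8 is bonded to C6 on one side and to N5 on the other, and it carries O1. In the products `[O+:1]#[C-:8]` and `C=C(C)[C:6](=O)[NH:5]O`, C8 keeps O1 alone. Between the two pictures C6-C8 breaks, N5-C8 breaks, and N5-C6 forms. The three reacting atoms C6, C8 and N5 make a ring of three at the saddle point.

How high did the forecaster place the barrier, and on what grounds? The forecaster reasoned that two strong bonds to C8 would have to be loosened before the leaving diatomic and the new bond to nitrogen could repay the cost. It thought that the hydroxyl group on N5 would make the nitrogen lone pair less available for pushing C8 away. The forecaster judged that the conjugated unit on C6 would help the migrating carbon somewhat. It reasoned further that the amide bonding of the reactant would have to be given up for C8 to depart. A costly step was expected from all this.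

Where would the transition state stand between the two sides? The forecaster judged the overall energy change to be close to even, and so it expected a central transition state. For the lengths, it expected C6-C8 to be well stretched. The forecaster thought that N5-C8 would be stretched by a smaller amount, since the amide bond should resist until the new bond from nitrogen to carbon is partly in place.

What has to be known to test this? The geometry comes before anything else. The calculation gives N5-C6 at 1.80 Å and C6-C8 at 2.02 Å and N5-C8 at 1.56 Å at the transition state. Lengths alone say nothing on how much bonding remains, and for that a definition is needed: charges are IAO charges and bond orders are Wiberg bond orders in the IAO basis, at B3LYP-D3(BJ)/def2-SVP on the data set's geometries. With that in hand, the calculation gives a bond order of 0.52 for N5-C6 at the transition state and a bond order of 1.95 for C8-O1. On the two bonds to C8: the bond order of C6-C8 at the transition state, 0.36, is smaller than that of N5-C8, 0.83. How much of its change has each bond made? N5-C6 has made 45% of its change in bond order at the transition state, C6-C8 has made 59% of its change in bond order, and N5-C8 has made 34% of its change in bond order. As a figure for the three: the three forming and breaking bonds have made 46% of their change in bond order on average.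

Now the energies, and with them the question of what kind they are. The convention is this: what follows is electronic energy at B3LYP-D3/TZVP in the gas phase wherever nothing else is named, with each barrier counted from the reactant as the data set optimised it on its own. The RGD1 data set gives the energies, at B3LYP-D3/TZVP; ours, on the set's geometries, are the bond orders and charges, at B3LYP-D3(BJ)/def2-SVP; the set assigned the saddle point to this reaction with a trained classifier, and it reports no path followed from it at a DFT level. For the climb the calculation gives a 66.4 kcal/mol barrier in electronic energy at B3LYP-D3/TZVP in the gas phase (above the reactant as the data set optimised it on its own). Between the two sides it gives a reaction energy of 6.0 kcal/mol in electronic energy at B3LYP-D3/TZVP in the gas phase (between the molecules of the two sides, each as the data set optimised it on its own). For the way back it gives a reverse barrier of 60.4 kcal/mol in electronic energy at B3LYP-D3/TZVP in the gas phase (above the separate products, each as the data set optimised it on its own).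

What became of each item? On the barrier: the blind forecast of 49.0 kcal/mol for the barrier in electronic energy at B3LYP-D3/TZVP in the gas phase (above the reactant as the data set optimised it on its own) came out 17.4 kcal/mol too low. On the position of the saddle point: the blind forecast that the transition state would be central holds: this is a central transition state. On the carbon-carbon distance: the blind forecast of 2.05 Å for C6-C8 at the transition state came out 0.03 Å too long, which counts as a hit. On the distance from nitrogen to the departing carbon: the forecast of 1.85 Å for N5-C8 came out 0.29 Å too long.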